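The bonds to be made and broken between the labelled atoms stand in the reaction as drawn, `C[C:6](=[CH2:8])[C:4](C(F)(F)F)=[N+:1]=[N-:5]>>C[C:6]1=[C:4](C(F)(F)F)[N:1]=[N:5][CH2:8]1`. The step drawn here, read from left to right, is a 1,5-electrocyclisation of a vinyldiazo compound to a 3H-pyrazole. One bond has to be made, C8-N5, and no pair of atoms bonded in the reactant comes apart. C8-C6 and C4-N1 drop to single bonds, and C6-C4 rises to a double bond. N1-N5 is drawn as a double bond on both sides of the arrow. Reactant and product are isomers: one molecule gives one molecule, and no atom is gained or lost.

The reactant is an open chain, and its reacting part has five heavy atoms in a row: C8, C6, C4, N1 and N5. C8 is a methylene end, carrying two hydrogens and a double bond to C6. C6 bears a methyl group and stands next to C4. C4 bears a trifluoromethyl group and is the carbon of the diazo unit, which runs from C4 through N1 to N5. As drawn, N1 carries a formal positive charge and N5, at the far end of the chain, a formal negative charge. The two atoms that have to meet, C8 and N5, are therefore the two ends of this chain, and neither bears a substituent other than hydrogen.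

In the product, C8-N5 closes a five-membered ring. C8 is a ring methylene between C6 and N5, and the formal charges are gone. The ring holds two double bonds, one between its two nitrogens and one between the carbons bearing the methyl and trifluoromethyl groups.

On geometries from B3LYP-D3(BJ)/def2-SVP throughout: electronic energies in the gas phase, with barriers from the reactant at its lowest located minimum. At M06-2X/def2-TZVP this step's barrier is 30.0 kcal/mol, at ωB97M-V/def2-TZVP 26.4 kcal/mol: a move by -3.6 kcal/mol. That move has a median of -3.4 kcal/mol in its class (61 steps computed alike) and runs from -3.8 kcal/mol to -3.0 kcal/mol in eight of ten: this step lies inside that span. Add the class's median to a barrier at M06-2X/def2-TZVP: in eight of ten or more of these steps the sum lay within 0.4 kcal/mol of the barrier at ωB97M-V/def2-TZVP; on a next step of the class allow for as much. This step's own sum, 26.6 kcal/mol, misses its barrier at ωB97M-V/def2-TZVP by 0.2 kcal/mol: within the allowance; without the median added the miss is 3.6 kcal/mol; this step is itself among the 61 steps counted.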